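The groups on and next to the reacting atoms can be read straight off the drawing: `FC(F)(F)[C:6]1=[C:9](c2cccc(Cl)c2)[CH2:5][N:3]=[N:7][CH2:8]1>>FC(F)(F)[C:6]([C:9](c1cccc(Cl)c1)=[CH2:5])=[CH2:8].[N:3]#[N:7]`. The step drawn here, read from left to right, is a retro-Diels-Alder loss of dinitrogen from a 3,6-dihydropyridazine to a diene. The starting material, `FC(F)(F)[C:6]1=[C:9](c2cccc(Cl)c2)[CH2:5][N:3]=[N:7][CH2:8]1`, is a ring of six atoms, running C5, N3, N7, C8, C6, C9 and back to C5. N3 and N7 are joined by a double bond, and C6 and C9 by another. Neither nitrogen carries anything beyond its two ring neighbours. C5 and C8 are methylene carbons, with C5 tied to N3 and C8 tied to N7. C6 carries a trifluoromethyl group. C9 carries an aryl ring with a chlorine at the meta position. The two methylene carbons therefore have different neighbours: C5 is bonded to the aryl-bearing C9, and C8 to C6 with its trifluoromethyl group. Two bonds break in this step, C5-N3 and C8-N7. N3 and N7 leave as dinitrogen, `[N:3]#[N:7]`, and N7-N3 rises to a triple bond. C5-C9 rises to a double bond, and so does C6-C8, while C9-C6 drops to a single bond. The other product, `[CH2:5]=[C:9]([C:6](=[CH2:8])C(F)(F)F)c1cccc(Cl)c1`, is the diene, an open chain running C5, C9, C6, C8. Every barrier is taken from the reactant at its lowest located minimum; a solvent model enters by single points alone, on the geometries optimised in the gas phase; the barriers told here are electronic energies, all at B3LYP-D3(BJ)/def2-SVP. From the gas phase to a conductor-like polarizable continuum model of toluene this step's barrier goes from 10.6 kcal/mol to 11.6 kcal/mol, a shift of +1.0 kcal/mol with the change of medium. Among the steps counted for the class, 345 in all, the shifts centre on a median of +1.0 kcal/mol, with eight of ten inside +0.5 kcal/mol to +1.2 kcal/mol; this step belongs to those counted and lies within that span. When a further step of the class is taken up, the barrier in the gas phase plus 1.0 kcal/mol serves as the estimate of the one in the conductor-like model of toluene; the margin that goes with the estimate is 0.5 kcal/mol, the farthest that the span runs from its median; the margin is on the shift alone, not on how true the continuum model is. Put to this step, the rule gives 10.6 kcal/mol plus 1.0 kcal/mol, or 11.6 kcal/mol: to the tenth the barrier computed in the conductor-like model of toluene; without the 1.0 kcal/mol of the rule the gap is 1.0 kcal/mol.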